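`C[Si:6](C)(C)[C@H:7]1[CH:4]=[CH:5][C:1](c2ccco2)=[CH:2]1`

Look at the five-membered carbon ring in front of you. C7 carries the trimethylsilyl group, through Si6, and one hydrogen. Its ring neighbour C4 carries one hydrogen, and so does C2 on the other side. C1 holds a furan ring and stands two bonds from C7, by way of C2.

Here is the step: `C[Si:6](C)(C)[C@H:7]1[CH:4]=[CH:5][C:1](c2ccco2)=[CH:2]1>>C[Si:6](C)(C)[C@@H:4]1[CH:7]=[CH:2][C:1](c2ccco2)=[CH:5]1`. What has moved? Silicon sits on C7 at the left and on C4 at the right. The step drawn here, read from left to right, is a [1,5]-sigmatropic shift of a silyl group around a cyclopentadiene ring.

Which bonds change? Si6-C7 breaks and Si6-C4 forms. In the ring, C4-C5 drops to a single bond and C1-C2 drops to a single bond, while C7-C2 rises to a double bond and C5-C1 rises to a double bond. Now set the two sides next to each other. You find the same skeleton, with the furan ring again two bonds from the carbon that bears silicon, this time by way of C5. The two drawings are mirror images.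

The saddle point and the minima on both sides were optimised at B3LYP-D3(BJ)/def2-SVP, for the gas phase, and every other level you meet here is a single point on those geometries. Two questions are open. How high is the barrier at each level? And how far does the number differ from one level to another?

A word on counting: barriers are counted from the reactant at its lowest located minimum; unless something else is named they are given in electronic energy, in the gas phase, at B3LYP-D3(BJ)/def2-SVP. At the geometry's own level, the calculation gives a barrier of 15.4 kcal/mol in electronic energy above the reactant at its lowest located minimum at B3LYP-D3(BJ)/def2-SVP in the gas phase. What does a second basis set give? That single point has a barrier of 15.8 kcal/mol in electronic energy above the reactant at its lowest located minimum at B3LYP-D3(BJ)/def2-TZVP//B3LYP-D3(BJ)/def2-SVP in the gas phase. And a second functional on the first basis set? Here you read a barrier of 15.5 kcal/mol in electronic energy above the reactant at its lowest located minimum at ωB97X-D/def2-SVP//B3LYP-D3(BJ)/def2-SVP in the gas phase. The remaining level differs in both functional and basis set, and it yields a barrier of 12.9 kcal/mol in electronic energy above the reactant at its lowest located minimum at M06-2X/6-31G(d)//B3LYP-D3(BJ)/def2-SVP in the gas phase.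

Now the energy between the two sides. The geometry's own level has a reaction energy of 0.0 kcal/mol in electronic energy between the separate, relaxed molecules of the two sides at B3LYP-D3(BJ)/def2-SVP in the gas phase. With the second basis set you get a reaction energy of 0.0 kcal/mol in electronic energy between the separate, relaxed molecules of the two sides at B3LYP-D3(BJ)/def2-TZVP//B3LYP-D3(BJ)/def2-SVP in the gas phase. The second functional gives a reaction energy of 0.0 kcal/mol in electronic energy between the separate, relaxed molecules of the two sides at ωB97X-D/def2-SVP//B3LYP-D3(BJ)/def2-SVP in the gas phase. The remaining level has a reaction energy of 0.0 kcal/mol in electronic energy between the separate, relaxed molecules of the two sides at M06-2X/6-31G(d)//B3LYP-D3(BJ)/def2-SVP in the gas phase.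

How far does each single point stand from the geometry's own level? Take the barriers in the order you just met them. In electronic energy in the gas phase, the change from B3LYP-D3(BJ)/def2-SVP to B3LYP-D3(BJ)/def2-TZVP//B3LYP-D3(BJ)/def2-SVP moves the barrier, counted from the reactant at its lowest located minimum, by 0.4 kcal/mol, which counts as about the same. Then comes the second functional: in electronic energy in the gas phase, the change from B3LYP-D3(BJ)/def2-SVP to ωB97X-D/def2-SVP//B3LYP-D3(BJ)/def2-SVP moves the barrier, counted from the reactant at its lowest located minimum, by 0.1 kcal/mol, which counts as about the same. And for the remaining level, in electronic energy in the gas phase, the change from B3LYP-D3(BJ)/def2-SVP to M06-2X/6-31G(d)//B3LYP-D3(BJ)/def2-SVP lowers the barrier, counted from the reactant at its lowest located minimum, by 2.5 kcal/mol.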